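Start with the groups on and next to the reacting atoms in this step, `C[C:3](C)=[C:5](N)[C:2](=[O:4])[NH2:1]>>C[C:3](C)([C:5](N)=[C:2]=[O:4])[NH2:1]`. Its class: steps of two public data sets, computed anew, in which bonds between the same elements form, break and change their order in the same pattern. What sits at C3? Two methyl groups and a double bond to C5. What sits at C5? An amino group that carries no label, that double bond to C3, and a single bond to C2. And at C2? This is the carbonyl carbon of an amide: O4 is double-bonded to it, and the amino group of N1 sits on it. The reactant is therefore an amide whose carbon next to the carbonyl is one end of a carbon-carbon double bond. You have three carbons in a row, C2, C5 and C3, with N1 at the carbonyl end of the row.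

Which bonds must change? Look at the right-hand side and you find N1 at the other end of the row. C2-N1 breaks and C3-N1 forms, so the amino group of N1 has passed from the carbonyl carbon to the carbon with the methyl groups. C5-C3 drops to a single bond, and C2-C5 rises to a double bond. C2-O4 is drawn double on both sides. Does any other group change its place? Neither methyl group does, and the unlabelled amino group stays on C5.

What is new in the product? It is a ketene: C2 now bears C5 and O4, each by a double bond, and C3 bears two methyl groups, the amino group of N1 and C5, all by single bonds. And at the saddle point? There N1, C2, C5 and C3 form a ring of four atoms, and C2-O4 lies outside it.

Both barriers are electronic energies in the gas phase, counted from the minimum at the reactant end of the path, on geometries from B3LYP-D3(BJ)/def2-SVP. 61.6 kcal/mol at B3LYP/def2-SVP, 61.5 kcal/mol at B3LYP-D3(BJ)/def2-SVP: this step's barrier moves by -0.1 kcal/mol between the two. Over 181 steps of the class, computed alike, that change has a median of -0.4 kcal/mol; its middle eight tenths run from -1.1 kcal/mol to +0.1 kcal/mol: this step lies inside that span. A small median move, -0.4 kcal/mol: what counts on a next step of this class computed alike is the allowance, 0.7 kcal/mol around the barrier at B3LYP/def2-SVP with the median added: it held in eight of ten or more of these steps. On this step itself 61.6 kcal/mol with the median added gives 61.2 kcal/mol, 0.3 kcal/mol from the 61.5 kcal/mol at B3LYP-D3(BJ)/def2-SVP: within that allowance; with nothing added the two barriers lie 0.1 kcal/mol apart; this step is itself among the 181 steps counted.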